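`C/[CH:6]=[N+:5]1/CCC(=O)[N-:7]1.C[N:8]=[CH2:2]`

How does exchanging one group on the dipole alter its addition to the imine `C=NC`?

The single change is the group on C6: a methyl group in `C/[CH:6]=[N+:5]1/CCC(=O)[N-:7]1` and an isopropyl group in `CC(C)/[CH:6]=[N+:5]1/CCC(=O)[N-:7]1`. Everything else is identical, the imine included. For the isopropyl member the step is drawn as `CC(C)/[CH:6]=[N+:5]1/CCC(=O)[N-:7]1.C[N:8]=[CH2:2]>>CC(C)[C@@H:6]1[N:5]2CCC(=O)[N:7]2[CH2:2][N:8]1C`. Two new bonds appear: C6-N8 forms at one end of the dipole, and N7-C2 forms at the other, closing a new ring through N5. C6-N5 drops to a single bond, and N8-C2 drops to a single bond. The varied group therefore sits directly on an atom that gains a bond.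

Two questions stand open. How high is the barrier with each group? And how do C6-N8 and N7-C2 compare at each transition state?

The level is ωB97M-V/def2-TZVP//B3LYP-D3(BJ)/def2-SVP in the gas phase, the energies are given in electronic energy and a barrier is counted from the separated molecules, unless something else is named. For the barrier itself, going from the methyl member to the isopropyl member lowers the barrier in electronic energy above the separated molecules at ωB97M-V/def2-TZVP//B3LYP-D3(BJ)/def2-SVP in the gas phase by 1.2 kcal/mol, from 9.4 kcal/mol to 8.2 kcal/mol.

Now the two transition states, beginning with C6-N8, the bond at the carbon that carries the group, and then N7-C2. Charges are IAO charges and bond orders are Wiberg bond orders in the IAO basis, at B3LYP-D3(BJ)/def2-SVP. The calculation finds that at the transition state of the methyl member, N7-C2 is less advanced than C6-N8. Turning to the isopropyl member, C6-N8 is further along than N7-C2 at the transition state of the isopropyl member. As for the position on the path, the transition state is early in both members. Across the remaining measures, the two members are about the same in the mean share of their change in bond order that the two forming bonds have made, the charge on C6, the charge on N7, the charge on N8, the charge on C2 and the synchronicity, all at the transition state.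

The methyl member ends in `C[C@H]1N(C)CN2C(=O)CCN12` and the isopropyl member in `CC(C)[C@H]1N(C)CN2C(=O)CCN12`. For the energy of the whole step, the reaction energy in electronic energy between the separate, relaxed molecules of the two sides at ωB97M-V/def2-TZVP//B3LYP-D3(BJ)/def2-SVP in the gas phase for the isopropyl member, -34.3 kcal/mol, is lower than that for the methyl member, -32.4 kcal/mol.

Finally, for the barrier, a second comparison: the barrier in electronic energy above the separated molecules at B3LYP-D3(BJ)/def2-SVP in the gas phase for the methyl member, 5.4 kcal/mol, is higher than that for the isopropyl member, 4.1 kcal/mol.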